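The reaction as drawn is `O=[C:8]=[C:2](F)F.C[Si](C)(C)CC[C:4]#[CH:1]>>C[Si](C)(C)CC[C:4]1=[CH:1][C:8](=O)[C:2]1(F)F`. On the left, C2 carries two fluorine atoms and C8 carries the oxygen, with a double bond between these two carbons. In the other molecule, C1 is the alkyne end that keeps its hydrogen, and C4 carries a two-carbon chain that ends in a trimethylsilyl group. Partner A is `O=[C:8]=[C:2](F)F`, which bears C2 and C8, and partner B is `[CH:1]#[C:4]CC[Si](C)(C)C`, which bears C1 and C4.

The step drawn here, read from left to right, is a [2+2] cycloaddition of a ketene with an alkyne to a cyclobutenone.

Which bonds have to change? Comparing the two sides, C2-C4 and C8-C1 are new bonds. C2-C8 drops to a single bond, and C1-C4 goes from a triple to a double bond. The ring drawn in the product has four carbon atoms. Do the two new bonds grow at one pace, or does one of them open the way for the other?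

The optimised transition state has C2-C4 at 2.79 Å and C8-C1 at 1.97 Å at the transition state. Charges are IAO charges and bond orders are Wiberg bond orders in the IAO basis, at B3LYP-D3(BJ)/def2-SVP.

How far has each new bond come on the way to the product? C8-C1 has covered 34% of the way to its product bond order at the transition state, while C2-C4 has covered 8% of the way to its product bond order. Along the path C8-C1 changes before C2-C4. The path runs in two stages through a single transition state, with no minimum between them.

What remains of the two multiple bonds at this point? The transition state carries a bond order of 1.49 for C2-C8 at the transition state and a bond order of 2.48 for C1-C4. Where does this point lie between the two ends of the path? In the calculation, the transition state is early.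

Which partner gives electrons? The orbitals of the separate molecules come in here: the gap from the HOMO of partner A to the LUMO of partner B at B3LYP-D3(BJ)/def2-SVP, 7.5 eV, is larger than the gap from the HOMO of partner B to the LUMO of partner A at B3LYP-D3(BJ)/def2-SVP, 4.4 eV. Turning to the charge that actually moves, partner B has given up 0.24 e of charge at the transition state.

Now the energies. Unless something else is named, an energy here is an electronic energy at ωB97M-V/def2-TZVP on geometries from B3LYP-D3(BJ)/def2-SVP in the gas phase and a barrier is counted from the separated molecules.

What does it cost to bend each partner into shape? The electronic distortion energy of partner B at B3LYP-D3(BJ)/def2-SVP in the gas phase, 2.7 kcal/mol, is smaller than that of partner A, 14.1 kcal/mol. Set against this cost is an electronic interaction energy of -16.5 kcal/mol between the two distorted partners at the transition state at B3LYP-D3(BJ)/def2-SVP in the gas phase.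

How high is the climb? The calculation gives a barrier of 4.8 kcal/mol at ωB97M-V/def2-TZVP//B3LYP-D3(BJ)/def2-SVP in the gas phase, in electronic energy, above the separated molecules.

And where does the step end? Its end lies at a reaction energy of -74.5 kcal/mol at ωB97M-V/def2-TZVP//B3LYP-D3(BJ)/def2-SVP in the gas phase, in electronic energy, between the separate, relaxed molecules of the two sides.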